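What sits on the reacting atoms before anything moves? In `C[C@@:9](c1ccc(Cl)cc1)([CH2:6][CH:3]=[CH2:8])[CH:7]=[CH2:4]`, C9 is a quaternary carbon: it bears a methyl group and a para-chlorophenyl group, and it is bonded to C6 and C7. C6 is a methylene group joined to the alkene carbon C3, which is double-bonded to C8. C7 and C4 make up the second alkene.

The step as drawn is `C[C@@:9](c1ccc(Cl)cc1)([CH2:6][CH:3]=[CH2:8])[CH:7]=[CH2:4]>>C/[C:9](c1ccc(Cl)cc1)=[CH:7]/[CH2:4][CH2:8][CH:3]=[CH2:6]`.

The step drawn here, read from left to right, is a Cope rearrangement.

What do the two sides require? C8-C4 forms and C6-C9 breaks. C3-C6 rises to a double bond, and C9-C7 rises to a double bond. C8-C3 drops to a single bond, and C7-C4 drops to a single bond. At the saddle point the six reacting atoms form a ring in the boat shape.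

What should such a structure cost? The forecaster reasoned that the aryl group on C9 should stabilise the partial radical character developing there. It expected that stabilisation to reduce the barrier a little. The forecaster judged that the boat shape should pay for eclipsing and for an unfavourable orbital interaction between C3 and C7. The forecaster reasoned that the product should be favoured by its trisubstituted alkene conjugated with the aryl ring. It expected the step to run downhill.

What has to be fixed next is the meaning of the word barrier. Unless something else is named, barriers are counted from the reactant at its lowest located minimum and given in electronic energy, in the gas phase, at ωB97M-V/def2-TZVP//B3LYP-D3(BJ)/def2-SVP.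

How high, then, is the climb? The calculation finds a barrier that comes to 47.1 kcal/mol above the reactant at its lowest located minimum, in electronic energy at ωB97M-V/def2-TZVP//B3LYP-D3(BJ)/def2-SVP in the gas phase. The blind forecast of 35.0 kcal/mol for the barrier in electronic energy above the reactant at its lowest located minimum at ωB97M-V/def2-TZVP//B3LYP-D3(BJ)/def2-SVP in the gas phase turned out 12.1 kcal/mol too low.

Is the electronic energy all that has to be known? Next comes a barrier that comes to 45.5 kcal/mol above the reactant at its lowest located minimum, in electronic energy with zero-point energy at ωB97M-V/def2-TZVP//B3LYP-D3(BJ)/def2-SVP in the gas phase. Then the enthalpy stands as a barrier that comes to 45.2 kcal/mol above the reactant at its lowest located minimum, in enthalpy at ωB97M-V/def2-TZVP//B3LYP-D3(BJ)/def2-SVP in the gas phase. Free energy brings a barrier that comes to 46.5 kcal/mol above the reactant at its lowest located minimum, in free energy (harmonic, 1 atm) at ωB97M-V/def2-TZVP//B3LYP-D3(BJ)/def2-SVP in the gas phase. The treatment of low modes brings a barrier that comes to 46.0 kcal/mol above the reactant at its lowest located minimum, in free energy (low modes after Grimme, 1 atm) at ωB97M-V/def2-TZVP//B3LYP-D3(BJ)/def2-SVP in the gas phase.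

Which standard state is meant? The standard state of the free energy of a dissolved species is the reference concentration at which that species is counted. Taken to that state, the harmonic free energy stands at a barrier that comes to 46.5 kcal/mol above the reactant at its lowest located minimum, in free energy (harmonic, 1 M) at ωB97M-V/def2-TZVP//B3LYP-D3(BJ)/def2-SVP in the gas phase. Its partner is a barrier that comes to 46.0 kcal/mol above the reactant at its lowest located minimum, in free energy (low modes after Grimme, 1 M) at ωB97M-V/def2-TZVP//B3LYP-D3(BJ)/def2-SVP in the gas phase.

What does the level of theory do to the same geometries? The barrier in electronic energy above the reactant at its lowest located minimum in the gas phase, always with the saddle point and the minima on both sides as optimised at B3LYP-D3(BJ)/def2-SVP, comes to 37.4 kcal/mol at B3LYP-D3(BJ)/def2-SVP, 38.9 kcal/mol at B3LYP/6-31G(d), 37.0 kcal/mol at B3LYP-D3(BJ)/6-31G(d), 40.2 kcal/mol at PBE0-D3(BJ)/def2-TZVP and 47.1 kcal/mol at ωB97M-V/def2-TZVP.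

And what does each change amount to, measured from the level of the geometry? In electronic energy in the gas phase, the change from B3LYP-D3(BJ)/def2-SVP to B3LYP/6-31G(d)//B3LYP-D3(BJ)/def2-SVP raises the barrier, counted from the reactant at its lowest located minimum, by 1.5 kcal/mol. Next, in electronic energy in the gas phase, the change from B3LYP-D3(BJ)/def2-SVP to B3LYP-D3(BJ)/6-31G(d)//B3LYP-D3(BJ)/def2-SVP moves the barrier, counted from the reactant at its lowest located minimum, by 0.4 kcal/mol: the two values count as about the same. Finally, in electronic energy in the gas phase, the change from B3LYP-D3(BJ)/def2-SVP to PBE0-D3(BJ)/def2-TZVP//B3LYP-D3(BJ)/def2-SVP raises the barrier, counted from the reactant at its lowest located minimum, by 2.8 kcal/mol.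

Where does the step lead? The path ends with a reaction energy that comes to -5.7 kcal/mol between the minima at the two ends of the path, in electronic energy at ωB97M-V/def2-TZVP//B3LYP-D3(BJ)/def2-SVP in the gas phase. The level of the geometry gives a reaction energy that comes to -7.4 kcal/mol between the minima at the two ends of the path, in electronic energy at B3LYP-D3(BJ)/def2-SVP in the gas phase. Another figure is a reaction energy that comes to -3.7 kcal/mol between the reactant and the product, each at its lowest located minimum, in electronic energy at ωB97M-V/def2-TZVP//B3LYP-D3(BJ)/def2-SVP in the gas phase. The blind forecast of -10.0 kcal/mol for the reaction energy in electronic energy between the reactant and the product, each at its lowest located minimum at ωB97M-V/def2-TZVP//B3LYP-D3(BJ)/def2-SVP in the gas phase turned out 6.3 kcal/mol too low.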